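`CC[C:5](=[O:3])/[C:4](CC#N)=[C:8](/C)[O:1][C:9](C)=O`

Look at the left-hand structure first. An acetyl group sits on O1, and O1 hangs on C8. C8 also carries a methyl group and is double-bonded to C4. C4 bears a cyanomethyl group and is joined to C5, which holds an ethyl group and the carbonyl oxygen O3. Here is the step as drawn: `CC[C:5](=[O:3])/[C:4](CC#N)=[C:8](/C)[O:1][C:9](C)=O>>CC/[C:5]([O:3][C:9](C)=O)=[C:4](\CC#N)[C:8](C)=[O:1]`. The step drawn here, read from left to right, is a 1,5-shift of an acyl group between the two oxygens of an enol ester of a 1,3-dicarbonyl compound.

What changes on the way across the arrow? O3-C9 forms and O1-C9 breaks. C5-C4 rises to a double bond, and C8-O1 rises to a double bond. C4-C8 drops to a single bond, and O3-C5 drops to a single bond. On the right, then, the acetyl group sits on O3, and O1 is a ketone oxygen on C8.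

What would you expect from the structures alone? The forecaster pictured C9 bridging O3 and O1 in one cyclic transition state, with C9 going tetrahedral. It reasoned that this should cost energy because the ester carbonyl would partly give up its conjugation with both oxygens. It expected a barrier below that of any bond fission and above that of a simple rotation. And the two ends? The forecaster reasoned that the effect of the cyanomethyl group on C4 would largely cancel, and that swapping ethyl and methyl would change little. It expected the product to be the lower of the two isomers, on the mistaken premise that its enol ester has the more substituted double bond, when in fact that bond is tetrasubstituted in both.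

So how high is the barrier? Start with the convention: energies are given in electronic energy at ωB97M-V/def2-TZVP//B3LYP-D3(BJ)/def2-SVP in the gas phase, unless something else is named, and a barrier is counted from the reactant at its lowest located minimum. The calculation arrives at a 14.1 kcal/mol barrier in electronic energy above the reactant at its lowest located minimum at ωB97M-V/def2-TZVP//B3LYP-D3(BJ)/def2-SVP in the gas phase. The blind forecast of 26.0 kcal/mol for the barrier in electronic energy above the reactant at its lowest located minimum at ωB97M-V/def2-TZVP//B3LYP-D3(BJ)/def2-SVP in the gas phase lies 11.9 kcal/mol over the calculated value.

What do other levels make of the same saddle point? The barrier in electronic energy above the reactant at its lowest located minimum in the gas phase, always with the saddle point and the minima on both sides as optimised at B3LYP-D3(BJ)/def2-SVP, comes to 12.4 kcal/mol at B3LYP-D3(BJ)/def2-SVP, 16.2 kcal/mol at M06-2X/6-311+G(d,p), 14.8 kcal/mol at ωB97X-D/def2-SVP, 15.2 kcal/mol at ωB97X-D/def2-TZVP and 14.1 kcal/mol at ωB97M-V/def2-TZVP. Now take the shifts one at a time. Going from B3LYP-D3(BJ)/def2-SVP to M06-2X/6-311+G(d,p)//B3LYP-D3(BJ)/def2-SVP, in electronic energy in the gas phase, raises the barrier, counted from the reactant at its lowest located minimum, by 3.8 kcal/mol. Next, going from B3LYP-D3(BJ)/def2-SVP to ωB97X-D/def2-SVP//B3LYP-D3(BJ)/def2-SVP, in electronic energy in the gas phase, raises the barrier, counted from the reactant at its lowest located minimum, by 2.4 kcal/mol. And going from B3LYP-D3(BJ)/def2-SVP to ωB97X-D/def2-TZVP//B3LYP-D3(BJ)/def2-SVP, in electronic energy in the gas phase, raises the barrier, counted from the reactant at its lowest located minimum, by 2.8 kcal/mol.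

What does a surrounding medium do? Going from the gas phase to a conductor-like polarizable continuum model of acetonitrile at B3LYP-D3(BJ)/def2-SVP, in electronic energy, moves the barrier, counted from the reactant at its lowest located minimum, by 0.2 kcal/mol, which counts as about the same. Likewise, going from the gas phase to the SMD (solvation model based on density) continuum model of acetonitrile at B3LYP-D3(BJ)/def2-SVP, in electronic energy, moves the barrier, counted from the reactant at its lowest located minimum, by 0.4 kcal/mol, which counts as about the same. For the second solvent, going from the gas phase to a conductor-like polarizable continuum model of toluene at B3LYP-D3(BJ)/def2-SVP, in electronic energy, moves the barrier, counted from the reactant at its lowest located minimum, by 0.1 kcal/mol, which counts as about the same. Finally, going from the gas phase to the SMD (solvation model based on density) continuum model of toluene at B3LYP-D3(BJ)/def2-SVP, in electronic energy, moves the barrier, counted from the reactant at its lowest located minimum, by 0.2 kcal/mol, which counts as about the same.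

And where does the step lead? The step ends with a 0.5 kcal/mol reaction energy in electronic energy between the minima at the two ends of the path at ωB97M-V/def2-TZVP//B3LYP-D3(BJ)/def2-SVP in the gas phase. Beside it stands a 0.6 kcal/mol reaction energy in electronic energy between the minima at the two ends of the path at B3LYP-D3(BJ)/def2-SVP in the gas phase. Next comes a 1.3 kcal/mol reaction energy in electronic energy between the separate, relaxed molecules of the two sides at ωB97M-V/def2-TZVP//B3LYP-D3(BJ)/def2-SVP in the gas phase. The blind forecast of -1.0 kcal/mol for the reaction energy in electronic energy between the separate, relaxed molecules of the two sides at ωB97M-V/def2-TZVP//B3LYP-D3(BJ)/def2-SVP in the gas phase lies 2.3 kcal/mol under the calculated value.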